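`CC[N+:3](=[CH2:4])[O-:8].CO[C:5](C)=[CH2:7]>>CC[N:3]1[CH2:4][CH2:7][C@@:5](C)(OC)[O:8]1`

`CC[N+:3](=[CH2:4])[O-:8].C[C:5](CO)=[CH2:7]>>CC[N:3]1[CH2:4][CH2:7][C@:5](C)(CO)[O:8]1`

The two reactions shown share their class: either one, taken from left to right as drawn, is a 1,3-dipolar cycloaddition of a nitrone to an alkene.

One swap separates the two: the group on C5 is a methoxy group in the methoxy member and a hydroxymethyl group in the hydroxymethyl member. Left-hand side, both members: two separate molecules. One is the nitrone, with an ethyl group on N3, a double bond between N3 and C4, and O8 bonded to N3; N3 carries the plus charge and O8 the minus charge. The other is the alkene, with its double bond between C5 and C7 and a methylene end at C7. Right-hand side, both members: one uncharged molecule with a five-membered ring, running N3, C4, C7, C5, O8 and back to N3. New on this side: C4-C7 forms, and O8-C5 forms. Gone: the two double bonds. C4-N3 drops to a single bond, and C7-C5 drops to a single bond. Now the swapped group. It sits on C5 on both sides, directly on an atom whose bonds change. The methoxy group is bonded to C5 through its oxygen. The hydroxymethyl group is bonded to C5 through its carbon, and its oxygen stands one atom away from C5.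

Right-hand side less left-hand side, taken between the separate, relaxed molecules of the two sides: that is either member's reaction energy; reaction energies are ranked with their signs, the more negative being the lower, and not ranked at 1.0 kcal/mol or less apart; structures are not part of the comparison: reactants and products are the gas-phase ones in both media; what is compared throughout is the electronic reaction energy at B3LYP-D3(BJ)/def2-SVP. In the gas phase, -33.5 kcal/mol is computed as the reaction energy of the methoxy member, -35.4 kcal/mol as that of the hydroxymethyl member, so that the hydroxymethyl member lies 1.9 kcal/mol lower. The methoxy member has a reaction energy of -29.8 kcal/mol in a conductor-like polarizable continuum model of acetonitrile, the hydroxymethyl member one of -30.7 kcal/mol, 0.9 kcal/mol from each other: no lower member is named. The difference, the hydroxymethyl member's reaction energy less the methoxy member's, is itself a reaction energy: that of a formal exchange, the hydroxymethyl member's reaction run forwards and the methoxy member's run backwards. Putting the conductor-like model of acetonitrile in place of the gas phase shifts the methoxy member's reaction energy by +3.7 kcal/mol and the hydroxymethyl member's by +4.7 kcal/mol; with its sign, the difference is -1.9 kcal/mol before and -0.9 kcal/mol after the change, 1.0 kcal/mol apart. For 542 counted pairs from 654 reactions of the class, a reaction energy shifts by 4.0 kcal/mol in the median, a difference by 0.7 kcal/mol (sizes only); eight in ten differences change by 1.4 kcal/mol at most; a lower member can be named in the gas phase in 389 pairs: in the conductor-like model of acetonitrile the same member is lower in 333, the other in none, and the call is too close in 56; the pairs counted for the class include this pair. For one more pair from the class, carry the difference in the gas phase over unchanged; eight times out of ten the difference in the conductor-like model of acetonitrile lies within 1.4 kcal/mol of that; in 333 of the 389 ranked pairs the lower member stays the same; one reaction energy alone shifts by 4.0 kcal/mol in the median, at least double the 0.7 kcal/mol of a difference; the counts compare one setting with the other and give no verdict on the continuum model. This pair: a change of 1.0 kcal/mol in the difference, within the 1.4 kcal/mol that covers eight pairs in ten; the hydroxymethyl member lies lower in the gas phase, while in the conductor-like model of acetonitrile no lower member can be named.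

How often such an estimate holds was counted on some computed cases of the class; for further cases it may hold less often.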